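`C[SiH:5](C)[C:1](c1ncco1)=[O:3]`

Start with what sits on the carbonyl carbon in the drawing. C1 carries a double bond to O3, an oxazole ring, and a silicon, Si5, which bears two methyl groups and one hydrogen. The step as drawn is `C[SiH:5](C)[C:1](c1ncco1)=[O:3]>>C[SiH:5](C)[O:3][C:1]c1ncco1`. On the right-hand side Si5 sits on O3, and C1 has two neighbours left, the ring and O3. Si5-O3 forms, Si5-C1 breaks, and C1-O3 drops to a single bond. The step drawn here, read from left to right, is a 1,2-shift of silicon from carbon to oxygen in an acylsilane.

The forecaster reasoned that a silicon-oxygen bond should be much stronger than a silicon-carbon bond. It reasoned that giving up the carbonyl double bond and making a carbene would cost dearly. The forecaster thought that the lone pairs on O3 and the oxazole ring should steady that carbene. On balance the product was expected to lie above the acylsilane. For the climb, the forecaster pictured Si5 sliding across the carbon-oxygen bond as the carbonyl pi system was unmade. It expected the small groups on silicon to leave that bridge open. It expected the ring to ease the carbene character growing at C1, but this shift should still not come easily.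

Now the climb itself. Energies are given in electronic energy at ωB97M-V/def2-TZVP//B3LYP-D3(BJ)/def2-SVP in the gas phase and a barrier is counted from the reactant at its lowest located minimum, unless something else is named. For this saddle point the calculation arrives at a barrier that comes to 32.6 kcal/mol above the reactant at its lowest located minimum, in electronic energy at ωB97M-V/def2-TZVP//B3LYP-D3(BJ)/def2-SVP in the gas phase. The blind forecast of 30.0 kcal/mol for the barrier in electronic energy above the reactant at its lowest located minimum at ωB97M-V/def2-TZVP//B3LYP-D3(BJ)/def2-SVP in the gas phase turned out 2.6 kcal/mol too low.

The same saddle point can be quoted under several methods, and a chemist reading the result should know which one stands behind a number. Level after level on the same structures (the saddle point and the minima on both sides, from B3LYP-D3(BJ)/def2-SVP), the barrier in electronic energy above the reactant at its lowest located minimum in the gas phase reads 38.7 kcal/mol at B3LYP-D3(BJ)/def2-SVP, 33.1 kcal/mol at M06-2X/def2-TZVP, 39.0 kcal/mol at ωB97X-D/6-311+G(d,p), 39.2 kcal/mol at ωB97X-D/def2-SVP and 32.6 kcal/mol at ωB97M-V/def2-TZVP. Taking the comparisons one at a time, from B3LYP-D3(BJ)/def2-SVP to M06-2X/def2-TZVP//B3LYP-D3(BJ)/def2-SVP the barrier, counted from the reactant at its lowest located minimum, falls by 5.6 kcal/mol; both barriers are in electronic energy in the gas phase. In the same way, from B3LYP-D3(BJ)/def2-SVP to ωB97X-D/6-311+G(d,p)//B3LYP-D3(BJ)/def2-SVP the barrier, counted from the reactant at its lowest located minimum, moves by 0.3 kcal/mol: the two values count as about the same; both barriers are in electronic energy in the gas phase. The third comparison has the same form: from B3LYP-D3(BJ)/def2-SVP to ωB97X-D/def2-SVP//B3LYP-D3(BJ)/def2-SVP the barrier, counted from the reactant at its lowest located minimum, moves by 0.5 kcal/mol: the two values count as about the same; both barriers are in electronic energy in the gas phase.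

Last comes the surroundings of the molecule, tried four ways. For the first medium, the barrier, counted from the reactant at its lowest located minimum, moves by 0.2 kcal/mol on the way from the gas phase into a conductor-like polarizable continuum model of acetonitrile, at B3LYP-D3(BJ)/def2-SVP, in electronic energy: the two values count as about the same. For the second, the barrier, counted from the reactant at its lowest located minimum, moves by 0.2 kcal/mol on the way from the gas phase into the SMD (solvation model based on density) continuum model of acetonitrile, at B3LYP-D3(BJ)/def2-SVP, in electronic energy: the two values count as about the same. For the third, the barrier, counted from the reactant at its lowest located minimum, moves by 0.1 kcal/mol on the way from the gas phase into a conductor-like polarizable continuum model of toluene, at B3LYP-D3(BJ)/def2-SVP, in electronic energy: the two values count as about the same. And for the fourth, the barrier, counted from the reactant at its lowest located minimum, moves by 0.4 kcal/mol on the way from the gas phase into the SMD (solvation model based on density) continuum model of toluene, at B3LYP-D3(BJ)/def2-SVP, in electronic energy: the two values count as about the same.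

That leaves where the step leads, the product with Si5 on O3. The path ends with a 25.5 kcal/mol reaction energy between the minima at the two ends of the path, in electronic energy at ωB97M-V/def2-TZVP//B3LYP-D3(BJ)/def2-SVP in the gas phase. The calculation also has a 25.8 kcal/mol reaction energy between the reactant and the product, each at its lowest located minimum, in electronic energy at ωB97M-V/def2-TZVP//B3LYP-D3(BJ)/def2-SVP in the gas phase. The starting method gives a 31.2 kcal/mol reaction energy between the minima at the two ends of the path, in electronic energy at B3LYP-D3(BJ)/def2-SVP in the gas phase. The blind forecast of 13.0 kcal/mol for the reaction energy in electronic energy between the reactant and the product, each at its lowest located minimum at ωB97M-V/def2-TZVP//B3LYP-D3(BJ)/def2-SVP in the gas phase turned out 12.8 kcal/mol too low.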